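The structures in `N#C[C:6]#[N+:1][O-:5].CCN(C)[C:8]#[N:4]>>CCN(C)[c:8]1[o:5][n:1][c:6](C#N)[n:4]1` place a cyano group directly on C6, the carbon triple-bonded to N1, and N1 in turn carries O5. In the other partner, C8 bears a nitrogen with an ethyl and a methyl group, and C8 is triple-bonded to N4. The product has C6, N1, O5, C8 and N4 in a five-membered ring, with the cyano group still on C6 and the amine nitrogen still on C8. The two bonds that form are C6-N4 and O5-C8.

As drawn, from left to right, this step is a 1,3-dipolar cycloaddition of a nitrile oxide to a cyano group.

The saddle point and the minima on both sides were optimised at B3LYP-D3(BJ)/def2-SVP, in the gas phase, and at that saddle point the reacting atoms form a ring of five atoms. Every other level discussed here is a single point on those geometries. The drawn structures say which atoms must meet, yet they carry no energy. Two questions stay open. How high is this saddle point, and by how much does the number differ from level to level? What is the reaction energy at each of these levels? The comparison concerns this one saddle point and offers no ranking of the levels.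

For the numbers that follow, unless the sentence names something else, read every energy as electronic energy at B3LYP-D3(BJ)/def2-SVP in the gas phase and every barrier as measured from the separated molecules. On the geometry's own level, the calculation gives a 9.5 kcal/mol barrier at B3LYP-D3(BJ)/def2-SVP in the gas phase, in electronic energy, above the separated molecules. The step as a whole comes to a reaction energy of -61.6 kcal/mol at B3LYP-D3(BJ)/def2-SVP in the gas phase, in electronic energy, between the separate, relaxed molecules of the two sides.

For the saddle point, the first single point yields an 11.6 kcal/mol barrier at B3LYP-D3(BJ)/def2-TZVP//B3LYP-D3(BJ)/def2-SVP in the gas phase, in electronic energy, above the separated molecules. With B3LYP-D3(BJ)/def2-SVP as the reference, B3LYP-D3(BJ)/def2-TZVP//B3LYP-D3(BJ)/def2-SVP gives a barrier, counted from the separated molecules, that is 2.1 kcal/mol higher, in electronic energy in the gas phase. The step as a whole now stands at a reaction energy of -56.6 kcal/mol at B3LYP-D3(BJ)/def2-TZVP//B3LYP-D3(BJ)/def2-SVP in the gas phase, in electronic energy, between the separate, relaxed molecules of the two sides.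

With the remaining single point, the saddle point comes out with a 13.7 kcal/mol barrier at M06-2X/6-311+G(d,p)//B3LYP-D3(BJ)/def2-SVP in the gas phase, in electronic energy, above the separated molecules. With B3LYP-D3(BJ)/def2-SVP as the reference, M06-2X/6-311+G(d,p)//B3LYP-D3(BJ)/def2-SVP gives a barrier, counted from the separated molecules, that is 4.2 kcal/mol higher, in electronic energy in the gas phase. For the step as a whole, the same single point returns a reaction energy of -66.3 kcal/mol at M06-2X/6-311+G(d,p)//B3LYP-D3(BJ)/def2-SVP in the gas phase, in electronic energy, between the separate, relaxed molecules of the two sides.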